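Start with what is drawn. The diene `[CH2:9]=[C:6]1CC[C:4]1=[CH2:3]` is a four-membered ring with two exocyclic methylene groups on neighbouring ring carbons: C4 bears the methylene end C3, and C6 bears the methylene end C9. C4 and C6 are bonded to each other, and the two remaining ring atoms are plain methylene carbons. Each reacting end of this molecule carries only hydrogens. The other molecule, the ketone `[CH2:2]=[CH:5]C(=O)C(F)(F)F`, has its carbon-carbon double bond between C5 and C2. C2 is a bare methylene end. C5 carries one hydrogen and the carbonyl group, and the far side of that carbonyl carries a trifluoromethyl group. The one substituent on any reacting atom therefore stands on C5.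

Which bonds must change? Joining the ends makes two new bonds: C9-C2 forms and C3-C5 forms. In the same step C6-C4 rises to a double bond, while C9-C6, C4-C3 and C2-C5 each drop to a single bond. The product keeps the four-membered ring and adds a six-membered ring, and the two rings share C4 and C6.

Where, then, is the fork? Both paths make these same bonds. They go by two names: the exo path, `C1C[C:4](=[CH2:3])[C:6]1=[CH2:9].O=C(C(F)(F)F)[CH:5]=[CH2:2]>>O=C(C(F)(F)F)[C@H:5]1[CH2:3][C:4]2=[C:6](CC2)[CH2:9][CH2:2]1`, and the endo path, `C1C[C:4](=[CH2:3])[C:6]1=[CH2:9].O=C(C(F)(F)F)[CH:5]=[CH2:2]>>O=C(C(F)(F)F)[C@@H:5]1[CH2:3][C:4]2=[C:6](CC2)[CH2:9][CH2:2]1`. Their products, `O=C([C@@H:5]1[CH2:2][CH2:9][C:6]2=[C:4](CC2)[CH2:3]1)C(F)(F)F` and `O=C([C@H:5]1[CH2:2][CH2:9][C:6]2=[C:4](CC2)[CH2:3]1)C(F)(F)F`, are drawn as mirror images, but the hand is arbitrary: each path gives both enantiomers. At both transition states the reacting atoms form a ring of six atoms, and in both the ketone's carbonyl group is s-cis to the reacting C2-C5 double bond.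

The forecaster reasoned that the endo arrangement would place the carbonyl carbon and its oxygen over the diene. It expected that placement to let the low-lying carbonyl orbital mix with the diene. A favourable contact should also arise between the partially positive carbonyl carbon and the diene. The exo arrangement would turn the acyl group outward and lose these contacts. The forecaster expected that the endo path would have the lower barrier. It also guessed a size for the gap between the two barriers.

The next question concerns the transition states themselves. Bond orders are Wiberg bond orders in the IAO basis, at B3LYP-D3(BJ)/def2-SVP. The exo saddle point shows lengths of 1.97 Å for C9-C2 and 2.73 Å for C3-C5 at the exo transition state, and at the exo transition state, C3-C5 is less advanced than C9-C2. On the endo path the optimised structure has lengths of 1.96 Å for C9-C2 and 2.79 Å for C3-C5 at the endo transition state, and C9-C2 is further along than C3-C5 at the endo transition state.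

What do the two paths share there? In the calculation, the transition state is early in both paths, and the two paths are about the same in the C9-C2 distance and the mean share of their change in bond order that the two forming bonds have made, all at the transition state.

Where do they part? C3-C5 at the endo transition state, 2.79 Å, is longer than that bond at the exo transition state, 2.73 Å, and the synchronicity at the exo transition state, 0.53, is larger than that at the endo transition state, 0.45.

How high are the two barriers? What follows is electronic energy at ωB97M-V/def2-TZVP on geometries from B3LYP-D3(BJ)/def2-SVP in the gas phase wherever nothing else is named, with each barrier counted from the separated molecules. The blind forecast that the endo path would have the lower barrier holds: the barrier in electronic energy above the separated molecules at ωB97M-V/def2-TZVP//B3LYP-D3(BJ)/def2-SVP in the gas phase on the exo path, 13.5 kcal/mol, is higher than that on the endo path, 9.7 kcal/mol. In the calculation, the endo path is favoured over the exo path, of the paths computed, and the barrier in electronic energy above the separated molecules at ωB97M-V/def2-TZVP//B3LYP-D3(BJ)/def2-SVP in the gas phase of the exo path lies 3.8 kcal/mol above that of the endo path. On the size of that gap, the blind forecast of 1.5 kcal/mol for the gap by which the endo path would lie below the other, both barriers taken in electronic energy above the separated molecules at ωB97M-V/def2-TZVP//B3LYP-D3(BJ)/def2-SVP in the gas phase, came out 2.3 kcal/mol too small. With the method behind the geometries, the barrier in electronic energy above the separated molecules at B3LYP-D3(BJ)/def2-SVP in the gas phase on the endo path, 1.2 kcal/mol, is lower than that on the exo path, 5.3 kcal/mol.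

Where do the two paths end? The reaction energy in electronic energy between the separate, relaxed molecules of the two sides at ωB97M-V/def2-TZVP//B3LYP-D3(BJ)/def2-SVP in the gas phase on the endo path, -45.2 kcal/mol, and that on the exo path, -45.2 kcal/mol, are about the same.

And the C3-C5 distance at the transition state: does it go along with the barrier here?

In this pair the lower barrier in electronic energy above the separated molecules at ωB97M-V/def2-TZVP//B3LYP-D3(BJ)/def2-SVP in the gas phase goes with the longer C3-C5 distance at the transition state.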